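On seeing `C=[C:5]=[C:6](C)C.C[CH2:2][C:3](=O)O>>C=[C:5]([C:6](C)(C)[C:3](=O)O)[CH2:2]C`, a forecaster would first think of an insertion of the allene into a carbon-carbon single bond of propanoic acid. Partner A is `C[CH2:2][C:3](=O)O`, which bears C2 and C3, and partner B is `C=[C:5]=[C:6](C)C`, which bears C5 and C6. In the acid, C2 is the methylene carbon and C3 the carboxyl carbon, and a single bond joins the two. In the allene, C5 is the central carbon and C6 the terminal carbon that bears two methyl groups. Reading across the arrow, C2-C5 and C3-C6 form, C2-C3 breaks and C6-C5 drops to a single bond, while the methylene end stays doubly bonded to C5. The reacting atoms form a ring of four atoms at the transition state.

The forecaster reasoned that one sigma bond and one pi bond would be exchanged for two new sigma bonds across these four centres. The forecaster judged that such an exchange would be electronically disfavoured, with no heteroatom lone pair to lend polarity and no stabilisation of the cyclic array. The forecaster argued that the carboxyl group on C3 should polarise the breaking bond only slightly. The two methyl groups on C6 might stabilise positive character at that carbon, but the forecaster concluded that this would leave the basic picture unchanged. The forecaster pictured a four-membered transition state disfavoured by orbital symmetry, and it reasoned from that picture to a single figure for the barrier. The forecaster assumed that four-centre exchanges would be nearly synchronous and would sit midway between reactants and product. The forecaster concluded that the transition state would be central. The forecaster inferred that C2-C3 would be stretched at that point and that C2-C5 would be only partly formed.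

The height of the saddle point comes next: barriers are counted from the separated molecules; unless something else is named they are given in electronic energy, in the gas phase, at M06-2X/def2-TZVP//B3LYP-D3(BJ)/def2-SVP. The barrier in electronic energy above the separated molecules in the gas phase, always with the saddle point and the minima on both sides as optimised at B3LYP-D3(BJ)/def2-SVP, comes to 86.8 kcal/mol at B3LYP-D3(BJ)/def2-SVP, 88.7 kcal/mol at ωB97M-V/def2-TZVP and 89.5 kcal/mol at M06-2X/def2-TZVP. The blind forecast of 68.0 kcal/mol for the barrier in electronic energy above the separated molecules at M06-2X/def2-TZVP//B3LYP-D3(BJ)/def2-SVP in the gas phase was 21.5 kcal/mol too low.

The geometry of the saddle point starts with the bond that has to break: the acid has C2-C3 measuring 1.51 Å at the reactant end of the path, and the saddle point has C2-C3 measuring 1.80 Å at the transition state. The forecast of 2.15 Å for C2-C3 was 0.35 Å too long. The methylene carbon reaches toward the central allene carbon with C2-C5 measuring 2.29 Å, and the finished bond has C2-C5 measuring 1.52 Å at the product end of the path. The blind forecast of 2.10 Å for C2-C5 at the transition state was 0.19 Å too short. The contact from the carboxyl carbon to the substituted allene end shows C3-C6 measuring 1.66 Å, with C3-C6 measuring 1.53 Å at the product end of the path as its endpoint. C2-C5 at the transition state, 2.29 Å, is longer than C3-C6, 1.66 Å, and C3-C6 at the transition state, 1.66 Å, is shorter than C2-C3, 1.80 Å.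

For how far each bond has come, charges are IAO charges and bond orders are Wiberg bond orders in the IAO basis, at B3LYP-D3(BJ)/def2-SVP. The saddle point carries a C2-C5 bond order of 0.22 at the transition state, a C3-C6 bond order of 0.70 and a C2-C3 bond order of 0.62. Alongside them the allene unit keeps a C6-C5 bond order of 1.15. The bond order of C2-C5 at the transition state, 0.22, is smaller than that of C3-C6, 0.70. Charge also moves between the two molecules: partner A has taken up 0.36 e of charge at the transition state, and partner B has given up 0.36 e of charge at the transition state. Within the allene, the path runs from a charge of -0.01 e on C5 at the reactant end of the path to a charge of 0.23 e on C5 at the transition state. Within the acid, it runs from a charge of 0.53 e on C3 at the reactant end of the path to a charge of 0.48 e on C3 at the transition state.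

In terms of progress, C2-C5 has made 22% of its change in bond order, and C3-C6 has made 75% of its change in bond order. C2-C3 has made 36% of its change in bond order. At the transition state, C3-C6 is further along than C2-C5, and at the transition state, C2-C3 is less advanced than C3-C6. The exchange is therefore less synchronous than the forecaster assumed. Along the path C3-C6 changes before C2-C5, and along the path C3-C6 changes before C2-C3. The path runs in one stage. On average the three forming and breaking bonds stand at 45% of their change in bond order at the transition state. The blind forecast that the transition state would be central holds: the transition state is central.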